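`COC(=O)[N:2]=[N+:1]=[N-:6].NC(=O)[CH:8]=[CH2:3]>>COC(=O)[N:2]1[N:1]=[N:6][C@@H:8](C(N)=O)[CH2:3]1`

`COC(=O)[N:2]=[N+:1]=[N-:6].O=C[CH:8]=[CH2:3]>>COC(=O)[N:2]1[N:1]=[N:6][C@@H:8](C=O)[CH2:3]1`

One class holds both reactions shown: taken from left to right as drawn, either one is a 1,3-dipolar cycloaddition of an azide to an alkene.

Both reactions share one left-hand molecule, the azide `COC(=O)[N:2]=[N+:1]=[N-:6]`, in which the nitrogen chain N2, N1, N6 carries the ester group on N2, with a formal positive charge on N1 and a formal negative charge on N6. Its partner on the left-hand side is an alkene with a terminal methylene carbon C3 doubly bonded to C8: `[CH2:3]=[CH:8]C(N)=O` in the carbamoyl member, `[CH2:3]=[CH:8]C=O` in the formyl member. Each right-hand side is a single neutral molecule, `COC(=O)[N:2]1[CH2:3][C@H:8](C(N)=O)[N:6]=[N:1]1` for the carbamoyl member and `COC(=O)[N:2]1[CH2:3][C@H:8](C=O)[N:6]=[N:1]1` for the formyl member, with a ring of five atoms: N2, N1, N6, C8 and C3. Two bonds are new on the right-hand side in both reactions, N2-C3 and N6-C8. C3-C8 drops to a single bond, N2-N1 drops to a single bond, and the formal charges on N1 and N6 are gone. No bond between these atoms breaks. The one group that differs is the carbamoyl group of the carbamoyl member and the formyl group of the formyl member. On the left-hand side it sits on the alkene carbon C8, and on the right-hand side on the ring carbon C8. The group therefore stands directly on an atom whose bonds change, the atom that carries the new bond to N6, and next to C3, the other carbon whose bonds change.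

The four reaction energies are computed at B3LYP-D3(BJ)/def2-SVP for the gas phase; two reaction energies within 1.0 kcal/mol of each other are too close to call; otherwise the more negative one is named as the lower; for both members the reaction energy is taken between the separate, relaxed molecules of the two sides, right-hand side less left-hand side; structures are not part of the comparison: reactants and products are those of B3LYP-D3(BJ)/def2-SVP, and so are the harmonic frequencies; free energy is meant at 298.15 K, with each molecule as an ideal gas at 1 atm; both reactions join two molecules into one; the entropy lost with the free motion of two molecules enters only the free energy, with a plus sign. In electronic energy, -31.5 kcal/mol is computed as the reaction energy of the carbamoyl member, -25.8 kcal/mol as that of the formyl member: the carbamoyl member is lower in reaction energy by 5.7 kcal/mol. The carbamoyl member's reaction energy in free energy amounts to -14.2 kcal/mol, the formyl member's to -9.5 kcal/mol, so that the carbamoyl member lies 4.7 kcal/mol lower. The difference, the formyl member's reaction energy less the carbamoyl member's, is itself a reaction energy: that of a formal exchange, the formyl member's reaction run forwards and the carbamoyl member's run backwards. Between electronic energy and free energy the shifts in reaction energy are +17.3 kcal/mol for the carbamoyl member, +16.3 kcal/mol for the formyl member: the difference goes from +5.7 kcal/mol to +4.7 kcal/mol, a change of 1.0 kcal/mol. For this class the count runs over 490 pairs, which draw on 505 reactions: this change of the kind of energy shifts a reaction energy by 17.6 kcal/mol and the difference within a pair by 0.4 kcal/mol, median sizes; in eight pairs out of ten the difference changes by at most 0.7 kcal/mol; a lower member can be named in electronic energy in 350 pairs: in free energy the same member is lower in 320, the other in 1, and the call is too close in 29; that count includes this pair. If a further pair from the class is to be judged, the difference in electronic energy serves as the estimate in free energy, to within 0.7 kcal/mol eight times out of ten; in 320 of the 350 ranked pairs the lower member stays the same; the 0.4 kcal/mol of a difference compares with 17.6 kcal/mol for a reaction energy on its own: at least double; agreement between the two settings is counted; the accuracy of the harmonic treatment is a separate matter. Carried over unchanged, this pair's difference would be off by 1.0 kcal/mol, outside the 0.7 kcal/mol allowed; in electronic energy as in free energy, the lower reaction energy belongs to the carbamoyl member.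

How often such an estimate holds was counted on some computed cases of the class; for further cases it may hold less often.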